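Problem. Consider the rearrangement `C[C:8](/C=[CH:9]\[O:4]N)=[CH2:2]>>C[C:8]1([CH2:2][O:4]N)C=[CH:9]1`, in which an open chain closes to a three-membered ring while the oxygen substituent changes its carbon. How high is the barrier, and of the two new bonds, C8-C9 and C2-O4, which is further along at the transition state? On the convention for the answer: the level is B3LYP-D3/TZVP in the gas phase and the energies are given in electronic energy, unless something else is named; a barrier is counted from the reactant as the data set optimised it on its own. The energies are the RGD1 data set's own, at B3LYP-D3/TZVP; the set assigned the saddle point to this reaction with a trained classifier and reports no path followed from it at a DFT level; bond orders and charges are ours, at B3LYP-D3(BJ)/def2-SVP on the data set's geometries.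

Solution. Read the reactant `C[C:8](/C=[CH:9]\[O:4]N)=[CH2:2]` as drawn. C8 carries a methyl group, a double bond to the methylene carbon C2, and a single bond to an unlabelled carbon of the chain. That carbon is doubly bonded to C9, and C9 carries O4, which bears the amino group. In the product `C[C:8]1([CH2:2][O:4]N)C=[CH:9]1`, C8 and C9 are bonded to each other, so a ring of three carbons has closed, with the chain's double bond kept inside it. O4 now sits on C2, outside the ring.

That gives the list of changes. C8-C9 forms. C2-O4 forms. C9-O4 breaks. C8-C2 drops to a single bond. The four reacting atoms C8, C2, O4 and C9 make up a ring of four atoms at the transition state.

What does the oxygen look like at the saddle point: held by its old carbon, by its new one, or by both? The geometry shows C8-C9 at 1.97 Å and C2-O4 at 1.98 Å and C9-O4 at 2.18 Å at the transition state.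

How far has each bond come? For the meaning of the terms, bond orders are Wiberg bond orders in the IAO basis and charges are IAO charges, at B3LYP-D3(BJ)/def2-SVP on the data set's geometries. On the two new bonds: C8-C9 has made 46% of its change in bond order at the transition state, and C2-O4 has made 44% of its change in bond order. The calculation's reading of that pair is that at the transition state, C8-C9 and C2-O4 are about equally far along. And the bond that breaks? Here C9-O4 has made 66% of its change in bond order at the transition state. The former double bond appears as C8-C2 with a bond order of 1.42.

Where does the saddle point stand between the two sides? Over all three bonds, the three forming and breaking bonds have made 52% of their change in bond order on average, and the saddle point is central.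

Now the energies. What does it cost to trade an open diene for a cyclopropene? The calculation gives a reaction energy of 42.2 kcal/mol in electronic energy at B3LYP-D3/TZVP in the gas phase (between the molecules of the two sides, each as the data set optimised it on its own). How high is the climb to a four-atom ring in which three bonds are partial? The calculation gives a barrier of 96.0 kcal/mol in electronic energy at B3LYP-D3/TZVP in the gas phase (above the reactant as the data set optimised it on its own). For the way back, it gives a reverse barrier of 53.8 kcal/mol in electronic energy at B3LYP-D3/TZVP in the gas phase (above the product as the data set optimised it on its own).

Answer: a barrier of 96.0 kcal/mol in electronic energy at B3LYP-D3/TZVP in the gas phase (above the reactant as the data set optimised it on its own); C8-C9 and C2-O4 equally far along at the transition state.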